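A forecaster shown the reaction `CC[C:7]([CH:9]=[CH2:8])=[CH2:3].C[C:5](C)=[CH:4][N+](=O)[O-]>>CC[C:7]1=[CH:9][CH2:8][C:5](C)(C)[C@H:4]([N+](=O)[O-])[CH2:3]1` would begin by picturing the two ends of a diene closing onto the two carbons of an alkene that bears a nitro group. The step drawn here, read from left to right, is a Diels-Alder reaction. Partner A is `[CH2:8]=[CH:9][C:7](=[CH2:3])CC`, which bears C3, C7, C8 and C9, and partner B is `C[C:5](C)=[CH:4][N+](=O)[O-]`, which bears C4 and C5. The drawing places an ethyl group on C7, a nitro group on C4 and two methyl groups on C5. Two bonds form, C8-C5 and C3-C4, and the product holds C3, C4, C5, C7, C8 and C9 in a six-membered ring. C9-C7 rises to a double bond, while C8-C9, C7-C3 and C5-C4 each drop to a single bond.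

The forecaster reasoned that the nitro group on C4 would pull electron density out of the alkene, and it reasoned that the ethyl group on C7 would push density into the diene. It thought that C3 would then be the more nucleophilic end of partner A and that the two new bonds should form out of step. The forecaster expected C3-C4 to be short at the transition state because that bond would be built at the carbon carrying the nitro group, a mistaken reason, since the nitro group makes the far carbon, C5, the electrophilic end of the alkene. The forecaster expected C8-C5 to be long at that point because C5, with its two methyl groups, would be the poorer partner. The forecaster reasoned that substitution at C5 should push the barrier above that of a simple nitroalkene. It argued that the price of bringing two molecules together should add to the free energy. The forecaster concluded that the average progress of the two bonds would make the transition state central.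

Here the level is ωB97X-D/def2-TZVP//B3LYP-D3(BJ)/def2-SVP in the gas phase, energies are told in free energy (harmonic, 1 M) and a barrier is measured from the separated molecules, save where something else is named. The path has a single stage. The reacting atoms of the transition state form a ring of six in an endo arrangement. The optimised structure has C8-C5 measuring 2.19 Å at the transition state. The forecast of 2.70 Å for C8-C5 proved 0.51 Å too long. Alongside it stands C3-C4 measuring 2.33 Å. The forecast of 2.10 Å for C3-C4 proved 0.23 Å too short. Closure of the ring gives C8-C5 measuring 1.55 Å at the product end of the path and C3-C4 measuring 1.54 Å.

The frontier orbitals come next. The calculation places the HOMO of partner A at -6.4 eV at B3LYP-D3(BJ)/def2-SVP and the LUMO of partner B at -2.3 eV at B3LYP-D3(BJ)/def2-SVP. The gap from the HOMO of partner A to the LUMO of partner B at B3LYP-D3(BJ)/def2-SVP, 4.1 eV, is smaller than the gap from the HOMO of partner B to the LUMO of partner A at B3LYP-D3(BJ)/def2-SVP, 6.9 eV. Reaching the saddle point also has its price in the deformation of both molecules. The 20.3 kcal/mol of electronic energy to distort partner A, the 14.5 kcal/mol of electronic energy to distort partner B and the electronic interaction energy of -20.9 kcal/mol between them add up to the barrier of 13.9 kcal/mol in electronic energy above the separated molecules at B3LYP-D3(BJ)/def2-SVP in the gas phase. The climb for the step as a whole comes out as a 36.1 kcal/mol barrier in free energy (harmonic, 1 M) above the separated molecules at ωB97X-D/def2-TZVP//B3LYP-D3(BJ)/def2-SVP in the gas phase. The blind forecast of 30.0 kcal/mol for the barrier in free energy (harmonic, 1 M) above the separated molecules at ωB97X-D/def2-TZVP//B3LYP-D3(BJ)/def2-SVP in the gas phase proved 6.1 kcal/mol too low. Across the whole step the calculation arrives at a reaction energy that comes to -29.8 kcal/mol in free energy (harmonic, 1 M) between the separate, relaxed molecules of the two sides at ωB97X-D/def2-TZVP//B3LYP-D3(BJ)/def2-SVP in the gas phase.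

The remaining question concerns the look of the transition state. By bond order is meant the Wiberg bond order in the IAO basis, by charge the IAO charge, at B3LYP-D3(BJ)/def2-SVP. The saddle point has a C8-C5 bond order of 0.38 at the transition state and a C3-C4 bond order of 0.29. Within partner A the calculation has a C9-C7 bond order of 1.33, a C8-C9 bond order of 1.50 and a C7-C3 bond order of 1.51. Within partner B stands a C5-C4 bond order of 1.40. In the same structure, partner A has given up 0.13 e of charge at the transition state, and partner B has taken up 0.13 e of charge at the transition state. C8-C5 has covered 39% of the way to its product bond order at the transition state, and C3-C4 has covered 29% of the way to its product bond order. The two forming bonds have made 34% of their change in bond order on average. As to where the saddle point lies on the path, the blind forecast that the transition state would be central does not hold: this is an early transition state.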